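`C[Si](C)(C)[C:4](=[C:6](C)[CH3:2])[CH:1]=[O:3]`

C4 carries both the trimethylsilyl group and the formyl group, the latter being C1 double-bonded to O3 with one hydrogen on C1. C4 is also double-bonded to C6, and C6 carries two methyl groups, one of them C2, which bears H2 among its three hydrogens. The reaction as drawn: `C[Si](C)(C)[C:4](=[C:6](C)[CH3:2])[CH:1]=[O:3]>>C[Si](C)(C)/[C:4]([C:6](C)=[CH2:2])=[CH:1]/[OH:3]`. The step drawn here, read from left to right, is a [1,5] sigmatropic shift of hydrogen from a methyl group, cis to the carbonyl group, to the oxygen of an enone or enal, giving a dienol. The reactant is an open-chain enal with no ring anywhere, and the atoms that take part run along the chain C2, C6, C4, C1, O3, with H2 passing from one end of it to the other. The C2-H2 bond breaks and the H2-O3 bond forms. Along the chain, C2-C6 rises to a double bond, C6-C4 drops to a single bond, C4-C1 rises to a double bond and C1-O3 drops to a single bond. The product is the dienol `[CH2:2]=[C:6](C)/[C:4](=[CH:1]\[OH:3])[Si](C)(C)C`: C2 is now a methylene end, O3 is a hydroxyl oxygen, and the silyl-bearing C4 is double-bonded to the hydroxyl-bearing C1. Electronic energies in the gas phase, barriers from the reactant at its lowest located minimum; both levels on geometries from B3LYP-D3(BJ)/def2-SVP. The barrier of this step: 26.1 kcal/mol at M06-2X/def2-TZVP; 26.5 kcal/mol at ωB97M-V/def2-TZVP; the move, +0.4 kcal/mol. For that change the class's median is +0.5 kcal/mol over 225 steps computed alike; eight of ten lie between +0.2 kcal/mol and +0.8 kcal/mol; this step lies inside that span. Take the barrier at M06-2X/def2-TZVP of a next step computed alike and add the median of its class; the barrier at ωB97M-V/def2-TZVP should lie within 0.3 kcal/mol of that: in eight of ten cases or more a counted step stayed within the allowance. This step itself: 26.1 kcal/mol at M06-2X/def2-TZVP against 26.5 kcal/mol at ωB97M-V/def2-TZVP, 0.4 kcal/mol apart; with the median added 26.6 kcal/mol, 0.1 kcal/mol apart: within the allowance. The 225 steps counted include this step.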